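The reaction as drawn, `C[C:3]1(C)[CH:5]=[C:9](c2ccco2)[CH:8]=[CH:4][S:6]1>>C[C:3](C)=[CH:5]/[C:9](c1ccco1)=[CH:8]\[CH:4]=[S:6]`, places two methyl groups on C3, the ring carbon bonded to S6, and a furyl group on C9, attached through the furan carbon next to the furan oxygen. C5, C8 and C4 each bear one hydrogen atom, and S6 carries no substituent. As drawn, from left to right, this step is a six-electron ring opening of a 2H-thiopyran, in which the bond from sulfur to the saturated ring carbon breaks, to an open-chain thiocarbonyl compound with a cis middle double bond.

The reactant, `C[C:3]1(C)[CH:5]=[C:9](c2ccco2)[CH:8]=[CH:4][S:6]1`, is a six-membered ring with one sulfur atom. Its two ring double bonds are C5-C9 and C8-C4, and S6 has two neighbours, C3 and C4. The product, `C[C:3](C)=[CH:5]/[C:9](=[CH:8]\[CH:4]=[S:6])c1ccco1`, is an open chain of C3, C5, C9, C8, C4 and S6, in that order. S6-C3 breaks, and the product side holds no bond between atoms that were unbonded in the reactant. C3-C5 rises to a double bond, C9-C8 rises to a double bond, and S6-C4 rises to a double bond. C5-C9 drops to a single bond, and C8-C4 drops to a single bond. S6 stands at one end of the chain with C4 as its one neighbour, and C3 at the other end has the two methyl carbons and C5 as neighbours.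

A reaction energy is the difference between the reactant and the product, each at its lowest located minimum; electronic energies in the gas phase are used throughout; the two levels differ in how the energy is computed, not in the structures: the geometries are those of B3LYP-D3(BJ)/def2-SVP. This step's reaction energy reads 9.0 kcal/mol at B3LYP/def2-SVP and 11.6 kcal/mol at B3LYP-D3(BJ)/def2-SVP; that is a shift of +2.6 kcal/mol. Over 290 counted steps of this class, the shift has a median of +2.7 kcal/mol, eight of ten from +1.4 kcal/mol to +4.0 kcal/mol; this step is among those counted and lies inside that span. As to a further step of the class, add 2.7 kcal/mol to the value at B3LYP/def2-SVP, and the result estimates that step's reaction energy at B3LYP-D3(BJ)/def2-SVP, with a margin of 1.3 kcal/mol, that span's farthest reach from its median; such a margin covers the move from one level to the other and says nothing of the error left at the second. Worked on this step, 9.0 kcal/mol plus 2.7 kcal/mol makes 11.7 kcal/mol; the calculation at B3LYP-D3(BJ)/def2-SVP has 11.6 kcal/mol; the two values lie 0.1 kcal/mol apart, inside the margin.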